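`C[CH2:9][OH:6].C[Si](C)(C)C[N:4]=[CH2:1]`

Look at the groups first: a methyl group and an oxygen sit on C9 of the alcohol `C[CH2:9][OH:6]`, and a trimethylsilylmethyl group sits on N4 of the imine `C[Si](C)(C)C[N:4]=[CH2:1]`, while the right-hand side of the drawing holds `C[CH:9]=[O:6]` and `C[Si](C)(C)C[NH:4][CH3:1]`.

As drawn, from left to right, this step is an uncatalysed transfer of two hydrogens from an alcohol to an imine.

The alcohol is ethanol. Its C9 carries H9 and one further hydrogen, and its O6 carries H6. In the imine, C1 is a methylene end joined to N4 by a double bond, and the silicon stands one carbon away from N4. Four bonds to hydrogen are involved. The O6-H6 bond breaks and H6 passes to nitrogen, where the H6-N4 bond forms. The H9-C9 bond breaks and H9 passes to carbon, where the H9-C1 bond forms. C9-O6 rises to a double bond, which makes the left-hand molecule acetaldehyde. C1-N4 drops to a single bond. In the amine on the right, N4 bears the former H6, and C1 is now a methyl group with the former H9 as its third hydrogen.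

Each barrier stands above the separated molecules; the barriers told here are electronic energies, all at B3LYP-D3(BJ)/def2-SVP; every structure stays as optimised in the gas phase; a solvent model changes the energy alone. For this step a barrier of 19.0 kcal/mol in the gas phase stands beside one of 19.8 kcal/mol in a conductor-like polarizable continuum model of toluene, and the shift is +0.8 kcal/mol. Among the steps counted for the class, 167 in all, the median of the shifts is +0.8 kcal/mol, and +0.4 kcal/mol to +1.1 kcal/mol is the span of eight in ten; this step is one of the counted; it lies within that span. Turning to a further step of this class, add 0.8 kcal/mol to the value in the gas phase, and the result estimates that step's barrier in the conductor-like model of toluene, the margin being 0.4 kcal/mol, the farthest that the span runs from its median; what the margin covers is the shift's spread among the counted steps, not a model's error. Put to this step, the rule gives 19.0 kcal/mol plus 0.8 kcal/mol, or 19.8 kcal/mol: to the tenth the barrier computed in the conductor-like model of toluene; without the 0.8 kcal/mol of the rule the gap is 0.8 kcal/mol. This step's gas-phase barrier is better taken from ωB97M-V/def2-TZVP, which on the same geometries gives 29.7 kcal/mol.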